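A forecaster meeting this step has the structures, the bonds that change, the level and the medium to work with; every number of the calculation stays hidden. The reactant, `C[C@@]1(S(C)(=O)=O)C[C@:6]2(C)[N:8]=[N:2][C@H:1]1[N:4]=[N:3]2`, is a bicyclic cage. Three two-atom bridges join the bridgehead carbons C1 and C6: the azo bridge N3-N4, the azo bridge N2-N8, and a methylene linked to a quaternary carbon that bears a methyl group and a methylsulfonyl group. C6 carries a methyl group and C1 a hydrogen. In the step, C6-N3 and N4-C1 break and N3-N4 rises to a triple bond. C6-N8 and C1-N2 rise to double bonds, and N2-N8 drops to a single bond. What leaves is dinitrogen, `N#N`, and what stays is the six-membered ring of `CC1=NN=C[C@](C)(S(C)(=O)=O)C1`.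

From these structures one would expect a strongly exothermic step, with a very stable diatomic released and a conjugated chain of two carbons and two nitrogens formed. The forecaster reasoned that such a step should have an early transition state that resembles the reactant. It expected a low barrier, and both breaking bonds should be only partly stretched at that point. The forecaster expected C6-N3 to be the longer of the two, since the methyl group on C6 should stabilize partial radical or cationic character there. The sulfonyl group one atom removed from C1 should slightly disfavor stretching of N4-C1, and that would reinforce the difference.

For the energies, what follows is electronic energy at ωB97M-V/def2-TZVP on geometries from B3LYP-D3(BJ)/def2-SVP in the gas phase wherever nothing else is named, with each barrier counted from the minimum at the reactant end of the path. The calculation locates a saddle point with a single imaginary frequency of 513i cm-1, and the path has a single stage. The overall balance of the step is a -40.0 kcal/mol reaction energy in electronic energy between the minima at the two ends of the path at ωB97M-V/def2-TZVP//B3LYP-D3(BJ)/def2-SVP in the gas phase. Reaching the saddle point costs a barrier of 10.6 kcal/mol in electronic energy above the minimum at the reactant end of the path at ωB97M-V/def2-TZVP//B3LYP-D3(BJ)/def2-SVP in the gas phase. The blind forecast of 16.0 kcal/mol for the barrier in electronic energy above the minimum at the reactant end of the path at ωB97M-V/def2-TZVP//B3LYP-D3(BJ)/def2-SVP in the gas phase was 5.4 kcal/mol too high.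

The geometry comes next. The path begins with C6-N3 measuring 1.49 Å at the reactant end of the path and N4-C1 measuring 1.49 Å. The optimised saddle point has C6-N3 measuring 1.81 Å at the transition state. The forecast of 2.15 Å for C6-N3 was 0.34 Å too long. The other breaking bond appears in the same structure with N4-C1 measuring 1.79 Å. The forecast of 2.02 Å for N4-C1 was 0.23 Å too long. C6-N3 at the transition state, 1.81 Å, and N4-C1, 1.79 Å, are about the same.

Turning to the bonding, by bond order is meant the Wiberg bond order in the IAO basis, by charge the IAO charge, at B3LYP-D3(BJ)/def2-SVP. The saddle point has C6-N3 with a bond order of 0.56 at the transition state and N4-C1 with a bond order of 0.58. The departing nitrogen pair appears with N3-N4 with a bond order of 2.33. In the ring that stays, the values are C6-N8 with a bond order of 1.24, C1-N2 with a bond order of 1.26 and N2-N8 with a bond order of 1.55. Along the path C6-N3 and N4-C1 change together, and at the transition state, C6-N3 and N4-C1 are about equally far along. C6-N3 stands at 41% of its change in bond order at the transition state, and N4-C1 stands at 39% of its change in bond order. The two breaking bonds have made 40% of their change in bond order on average. The blind forecast that the transition state would be early holds: the transition state is early.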